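Start with what sits on the reacting atoms. In `CC(=O)/[CH:7]=[N+:2](/C)[O-:9]` the carbon C7 carries an acetyl group and one hydrogen, and it is double-bonded to the nitrogen N2. That nitrogen holds a methyl group and the oxygen O9; it bears the formal plus charge and O9 bears the minus. C7 and O9 are the two ends that take up new bonds. The partner, `CS[C:1]#[CH:8]`, is a terminal alkyne: C1 carries a methylthio group and C8 carries only a hydrogen. So the two alkyne carbons differ, and the nitrone can add across them in two ways.

One way joins C7 to C8 and O9 to C1, the substituted carbon at oxygen path: `CC(=O)/[CH:7]=[N+:2](/C)[O-:9].CS[C:1]#[CH:8]>>CS[C:1]1=[CH:8][C@@H:7](C(C)=O)[N:2](C)[O:9]1`. The other joins C7 to C1 and O9 to C8, the substituted carbon at carbon path: `CC(=O)/[CH:7]=[N+:2](/C)[O-:9].CS[C:1]#[CH:8]>>CS[C:1]1=[CH:8][O:9][N:2](C)[C@@H:7]1C(C)=O`. Each product is a five-membered ring, `CS[C:1]1=[CH:8][C@@H:7](C(C)=O)[N:2](C)[O:9]1` on one side and `CS[C:1]1=[CH:8][O:9][N:2](C)[C@@H:7]1C(C)=O` on the other. In the one, the sulfur-bearing carbon sits beside the ring oxygen; in the other it sits beside the carbon with the acetyl group. On either path C7-N2 drops to a single bond and C1-C8 drops from a triple to a double bond.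

From these structures one would expect the acetyl group to pull electron density out of the nitrone. One would also expect the sulfur lone pair to push density into the alkyne. The forecaster reasoned that the filled orbital of the alkyne should have its largest lobe on C8. It reasoned that the empty orbital of the nitrone should have its largest lobe on C7. The forecaster judged that joining those two carbons would be the matched pairing, and that would place C1 next to O9. The sulfur group should also stay clear of the acetyl-bearing carbon on that route. The other route should force C1 onto C7 in a mismatch of orbitals. The forecaster expected that the substituted carbon at oxygen path would have the lower barrier.

Here the level is ωB97M-V/def2-TZVP//B3LYP-D3(BJ)/def2-SVP in the gas phase, energies are told in electronic energy and a barrier is measured from the separated molecules, save where something else is named. On the two barriers, the blind forecast that the substituted carbon at oxygen path would have the lower barrier does not hold: the barrier in electronic energy above the separated molecules at ωB97M-V/def2-TZVP//B3LYP-D3(BJ)/def2-SVP in the gas phase on the substituted carbon at oxygen path, 10.6 kcal/mol, and that on the substituted carbon at carbon path, 10.8 kcal/mol, are about the same. Put as a gap between the two saddle points, the barrier in electronic energy above the separated molecules at ωB97M-V/def2-TZVP//B3LYP-D3(BJ)/def2-SVP in the gas phase of the substituted carbon at carbon path and that of the substituted carbon at oxygen path lie 0.2 kcal/mol apart, which counts as about the same. The substituted carbon at oxygen path and the substituted carbon at carbon path lie too close to name a winner.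

With those barriers in hand, the next thing to look at is the transition states themselves. In each, the reacting atoms form a ring of five atoms and the acetyl group is s-trans. How far have the two new bonds come at those points? Bond orders are Wiberg bond orders in the IAO basis, at B3LYP-D3(BJ)/def2-SVP. C7-C8 has made 37% of its change in bond order at the transition state of the substituted carbon at oxygen path, and O9-C1 has made 23% of its change in bond order. On average the two forming bonds stand at 30% of their change in bond order, and this saddle point comes with a synchronicity of 0.77 at the transition state of the substituted carbon at oxygen path.

The same questions go to the other route, where C7 meets C1 and O9 meets C8. C7-C1 has made 29% of its change in bond order at the transition state of the substituted carbon at carbon path, and O9-C8 has made 35% of its change in bond order. On average the two forming bonds stand at 32% of their change in bond order, and this saddle point comes with a synchronicity of 0.91 at the transition state of the substituted carbon at carbon path.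

Now the two side by side. On overall progress, the mean share of their change in bond order that the two forming bonds have made at the transition state of the substituted carbon at oxygen path, 30%, and that at the transition state of the substituted carbon at carbon path, 32%, are about the same. On how evenly the two new bonds are made, the synchronicity at the transition state of the substituted carbon at carbon path, 0.91, is larger than that at the transition state of the substituted carbon at oxygen path, 0.77. And where on the path do they stand? The transition state is early in both paths.

The products differ in one thing as drawn: the place of the sulfur-bearing carbon in the ring. Their energies against the starting molecules come next. The reaction energy in electronic energy between the separate, relaxed molecules of the two sides at ωB97M-V/def2-TZVP//B3LYP-D3(BJ)/def2-SVP in the gas phase on the substituted carbon at oxygen path, -50.9 kcal/mol, is lower than that on the substituted carbon at carbon path, -49.4 kcal/mol. For a second look at the same two saddle points, the barrier in electronic energy above the separated molecules at B3LYP-D3(BJ)/def2-SVP in the gas phase on the substituted carbon at oxygen path, 5.4 kcal/mol, is lower than that on the substituted carbon at carbon path, 6.9 kcal/mol.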